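Step to keep in mind: `CS[C:3](=[S:9])[O:7][C@H:2](CCC=O)[CH3:1]>>CS[C:3]([SH:9])=[O:7].O=CCC[CH:2]=[CH2:1]`.

The forecaster pictured a ring of six atoms in which S9 would reach over to H1 on C1. C2-O7 would loosen with it, and C1-C2 would gain double-bond character. As drawn, from left to right, this step is a Chugaev elimination. Reading the drawing: the methyl group C1 carries H1, C2 carries the aldehyde chain, and O7 joins C2 to C3, the thiocarbonyl carbon that bears S9 and a methylthio group. As drawn, H1-S9 forms while H1-C1 and C2-O7 break. On the same drawing, C3-S9 drops to a single bond and O7-C3 rises to a double bond.

Now the height of the barrier, as the forecaster saw it. The forecaster reasoned that the stable fragments formed would not pull the barrier down much. It argued that both bonds being broken were strong and that the sulfur acceptor was soft and only a modest base. A methyl hydrogen should also leave a monosubstituted alkene with scant stabilisation, which would push the barrier up.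

Then the shape of the saddle point. The forecaster expected the hydrogen to sit roughly midway in bond order as it passed from carbon to the much larger sulfur. H1-C1 should be clearly stretched, and H1-S9 should still be well longer than its final value. The cleavage of C2-O7 should trail slightly, and the forecaster concluded that the transition state would be neither early nor late but central.

Time for the calculation. The setting, unless another is named: electronic energy, M06-2X/def2-TZVP//B3LYP-D3(BJ)/def2-SVP, the gas phase, with a barrier measured from the minimum at the reactant end of the path. How high is the climb? One set of structures, the saddle point and the minima on both sides as optimised at B3LYP-D3(BJ)/def2-SVP, gives a barrier in electronic energy above the minimum at the reactant end of the path in the gas phase of 33.5 kcal/mol at B3LYP-D3(BJ)/def2-SVP, 31.8 kcal/mol at B3LYP-D3(BJ)/def2-TZVP, 35.9 kcal/mol at PBE0-D3(BJ)/def2-SVP, 39.3 kcal/mol at ωB97X-D/def2-SVP and 41.4 kcal/mol at M06-2X/def2-TZVP. The blind forecast of 37.0 kcal/mol for the barrier in electronic energy above the minimum at the reactant end of the path at M06-2X/def2-TZVP//B3LYP-D3(BJ)/def2-SVP in the gas phase turned out 4.4 kcal/mol too low. Next comes a reaction energy of 9.7 kcal/mol in electronic energy between the minima at the two ends of the path at M06-2X/def2-TZVP//B3LYP-D3(BJ)/def2-SVP in the gas phase.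

Now the geometry, starting with the bond that gives up its hydrogen. The calculation has H1-C1 measuring 1.10 Å at the reactant end of the path and H1-C1 measuring 1.25 Å at the transition state. The forecast of 1.38 Å for H1-C1 turned out 0.13 Å too long. On the sulfur side the path runs through H1-S9 measuring 1.35 Å at the product end of the path and H1-S9 measuring 1.81 Å at the transition state. The forecast of 1.65 Å for H1-S9 turned out 0.16 Å too short. Over at the oxygen, the optimised structure has C2-O7 measuring 1.46 Å at the reactant end of the path and C2-O7 measuring 2.16 Å at the transition state. The ring of reacting atoms also shows an angle H1-C1-C2-O7 of 19° at the transition state.

How far has each bond come? Charges are IAO charges and bond orders are Wiberg bond orders in the IAO basis, at B3LYP-D3(BJ)/def2-SVP. The saddle point carries a bond order of 0.58 for H1-C1 at the transition state, a bond order of 0.33 for H1-S9 and a bond order of 0.24 for C2-O7. Around the rest of the ring I note a bond order of 1.35 for C1-C2, a bond order of 1.52 for O7-C3 and a bond order of 1.28 for C3-S9. For the oxygen that leaves C2, the charges are O7 with a charge of -0.31 e at the reactant end of the path and O7 with a charge of -0.45 e at the transition state. H1-C1 stands at 40% of its change in bond order, and H1-S9 stands at 34% of its change in bond order. C2-O7 stands at 73% of its change in bond order. C2-O7 is further along than H1-C1 at the transition state. The forecast that the cleavage of C2-O7 would trail slightly does not hold. As for the timing, along the path the bonds change in one stage, and along the path H1-C1 and H1-S9 change together. On average the three forming and breaking bonds stand at 49% of their change in bond order at the transition state. The blind forecast that the transition state would be central holds: this is a central transition state.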